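A: Begin with what the forecaster could see: the two structures, the bonds that change, the level and the medium. No number of the calculation reached it. The reaction as drawn is `Clc1ccc(/[N:9]=[CH:2]/[CH:4]=[N+:5]=[N-:7])cc1>>Clc1ccc(-[n:9]2[n:7][n:5][cH:4][cH:2]2)cc1`.

B: What do the drawings say about the connections?

A: The step drawn here, read from left to right, is a ring closure of an alpha-diazoimine to a 1,2,3-triazole. In the open chain, N9 carries the chlorophenyl ring and is doubly bonded to C2. C2 is joined to C4, and C4 bears the diazo group, with N7 as its open end. The drawing has N9-N7 as the bond that forms, and nothing is marked as breaking. The product holds a five-membered ring with the chlorophenyl group on one of its nitrogens.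

B: How did the forecaster reason from there?

A: The forecaster reasoned that N7 would attack N9 as the pi system reorganized. It thought that the lone pair on N9 would be well placed once the chain took up an s-cis arrangement. It judged that the closure should be facile. The forecaster argued that the chlorophenyl group should weaken N9 as a nucleophile and raise the barrier a little. It expected the new ring to drive the step. The forecaster inferred a single barrier figure from these points.

B: And the geometry of the saddle point?

A: The forecaster pictured N9-N7 as partly formed there, with the pi system starting to alternate. It concluded that the transition state would lie midway between the two ends and would be central.

B: Then to the calculation. How high is the climb?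

A: The level is ωB97M-V/def2-TZVP//B3LYP-D3(BJ)/def2-SVP in the gas phase and the energies are given in electronic energy, unless something else is named; a barrier is counted from the minimum at the reactant end of the path. For this ring closure the calculation gives a barrier of 9.7 kcal/mol in electronic energy above the minimum at the reactant end of the path at ωB97M-V/def2-TZVP//B3LYP-D3(BJ)/def2-SVP in the gas phase. The blind forecast of 15.0 kcal/mol for the barrier in electronic energy above the minimum at the reactant end of the path at ωB97M-V/def2-TZVP//B3LYP-D3(BJ)/def2-SVP in the gas phase was 5.3 kcal/mol too high.

B: What about the energy of the whole step, and the form of the path?

A: The step comes with a reaction energy in electronic energy between the minima at the two ends of the path at ωB97M-V/def2-TZVP//B3LYP-D3(BJ)/def2-SVP in the gas phase that comes to -22.5 kcal/mol. The path runs in one stage.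

B: How long is the new bond at the saddle point?

A: The optimised structure has N9-N7 at 2.27 Å at the transition state. The forecast of 2.05 Å for N9-N7 was 0.22 Å too short. The finished ring has N9-N7 at 1.35 Å at the product end of the path.

B: What do the bonds of the ring look like at the saddle point?

A: By bond order is meant the Wiberg bond order in the IAO basis, by charge the IAO charge, at B3LYP-D3(BJ)/def2-SVP. The structure shows an N9-N7 bond order of 0.31 at the transition state. Along the rest of the chain it has an N9-C2 bond order of 1.64, a C2-C4 bond order of 1.25 and an N5-N7 bond order of 2.23.

B: Where does that place the transition state on the path?

A: N9-N7 has covered 21% of the way to its product bond order. The blind forecast that the transition state would be central does not hold: this is an early transition state.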